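`CC(=O)Oc1cccc([C:5]#[N+:8][S-:7])c1.CO[CH:9]=[CH2:4]`

I start with what the drawing gives me. C5 carries an aryl ring, and that ring has an acetoxy group meta to C5. C5 is triple-bonded to N8, which bears a positive charge. N8 is bonded to S7, which bears a negative charge. On the other partner, C9 carries a methoxy group and one hydrogen. C4 is the bare methylene end of the double bond C4-C9. I write the step out: `CC(=O)Oc1cccc([C:5]#[N+:8][S-:7])c1.CO[CH:9]=[CH2:4]>>CO[C@H:9]1[S:7][N:8]=[C:5](c2cccc(OC(C)=O)c2)[CH2:4]1`. Two bonds form, C5-C4 and S7-C9. C4-C9 drops to a single bond, and C5-N8 drops to a double bond. The product ring has five atoms.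

The step drawn here, read from left to right, is a 1,3-dipolar cycloaddition of a nitrile sulfide to an alkene.

Before any number, I recall the forecast. The forecaster reasoned that nitrile sulfides were among the more reactive dipoles. It thought the sulfur lone pair lay high and the frontier gap to the alkene was small. The forecaster argued that two pi bonds would be traded for two sigma bonds. It expected the step to release energy, less than an oxygen dipole would because the carbon-sulfur bond should be weaker.

Now I need a barrier. Energies are given in electronic energy at ωB97M-V/def2-TZVP//B3LYP-D3(BJ)/def2-SVP in the gas phase, unless something else is named, and a barrier is counted from the separated molecules. The calculation arrives at a barrier in electronic energy above the separated molecules at ωB97M-V/def2-TZVP//B3LYP-D3(BJ)/def2-SVP in the gas phase that comes to 9.5 kcal/mol. The blind forecast of 8.0 kcal/mol for the barrier in electronic energy above the separated molecules at ωB97M-V/def2-TZVP//B3LYP-D3(BJ)/def2-SVP in the gas phase lies 1.5 kcal/mol under the calculated value and counts as a hit.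

That is the bare electronic number. I move to the next kind of energy. With the zero-point term I write down a barrier in electronic energy with zero-point energy above the separated molecules at ωB97M-V/def2-TZVP//B3LYP-D3(BJ)/def2-SVP in the gas phase that comes to 10.3 kcal/mol. Enthalpy is my next stop, and there I have a barrier in enthalpy above the separated molecules at ωB97M-V/def2-TZVP//B3LYP-D3(BJ)/def2-SVP in the gas phase that comes to 10.0 kcal/mol. Free energy comes now, harmonic treatment to begin with, and I note a barrier in free energy (harmonic, 1 atm) above the separated molecules at ωB97M-V/def2-TZVP//B3LYP-D3(BJ)/def2-SVP in the gas phase that comes to 22.6 kcal/mol. I change the treatment of the low modes and reach a barrier in free energy (low modes after Grimme, 1 atm) above the separated molecules at ωB97M-V/def2-TZVP//B3LYP-D3(BJ)/def2-SVP in the gas phase that comes to 23.5 kcal/mol. One choice is still open, the standard state.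

The standard state is the reference concentration to which each species is referred: for dissolved molecules a fixed molarity, for gases a fixed pressure. I switch the reference and find a barrier in free energy (harmonic, 1 M) above the separated molecules at ωB97M-V/def2-TZVP//B3LYP-D3(BJ)/def2-SVP in the gas phase that comes to 20.7 kcal/mol. Its partner with the treated low modes is a barrier in free energy (low modes after Grimme, 1 M) above the separated molecules at ωB97M-V/def2-TZVP//B3LYP-D3(BJ)/def2-SVP in the gas phase that comes to 21.6 kcal/mol. I also want the same move on the geometry's own level. Going from electronic energy to free energy (low modes after Grimme, 1 atm) at B3LYP-D3(BJ)/def2-SVP in the gas phase raises the barrier, counted from the separated molecules, by 14.1 kcal/mol.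

Now I hold the geometries still and change the level of theory. On the geometries optimised at B3LYP-D3(BJ)/def2-SVP, the saddle point's and those of the minima on both sides, the barrier in electronic energy above the separated molecules in the gas phase comes to 4.1 kcal/mol at B3LYP-D3(BJ)/def2-SVP, 3.8 kcal/mol at B3LYP-D3(BJ)/6-31G(d), 9.5 kcal/mol at M06-2X/6-311+G(d,p), 10.9 kcal/mol at M06-2X/def2-TZVP and 9.5 kcal/mol at ωB97M-V/def2-TZVP. I compare each against the geometry's own level. I begin with the basis set: going from B3LYP-D3(BJ)/def2-SVP to B3LYP-D3(BJ)/6-31G(d)//B3LYP-D3(BJ)/def2-SVP, in electronic energy in the gas phase, moves the barrier, counted from the separated molecules, by 0.3 kcal/mol, which counts as about the same. My next comparison changes the functional: going from B3LYP-D3(BJ)/def2-SVP to M06-2X/6-311+G(d,p)//B3LYP-D3(BJ)/def2-SVP, in electronic energy in the gas phase, raises the barrier, counted from the separated molecules, by 5.4 kcal/mol. One comparison remains: going from B3LYP-D3(BJ)/def2-SVP to M06-2X/def2-TZVP//B3LYP-D3(BJ)/def2-SVP, in electronic energy in the gas phase, raises the barrier, counted from the separated molecules, by 6.8 kcal/mol.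

Where does the step lead? I find a reaction energy of -50.3 kcal/mol in electronic energy between the separate, relaxed molecules of the two sides at ωB97M-V/def2-TZVP//B3LYP-D3(BJ)/def2-SVP in the gas phase. The blind forecast of -46.0 kcal/mol for the reaction energy in electronic energy between the separate, relaxed molecules of the two sides at ωB97M-V/def2-TZVP//B3LYP-D3(BJ)/def2-SVP in the gas phase lies 4.3 kcal/mol over the calculated value. I then note a reaction energy of -42.3 kcal/mol in electronic energy between the minima at the two ends of the path at ωB97M-V/def2-TZVP//B3LYP-D3(BJ)/def2-SVP in the gas phase. I close with a reaction energy of -33.2 kcal/mol in electronic energy between the minima at the two ends of the path at B3LYP-D3(BJ)/def2-SVP in the gas phase.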